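`CCO[C:8](=[O:4])[N:9](C)[Si:3](C)(C)C`

Look first at what surrounds the reacting atoms. C8 carries an ethoxy group and is bonded to O4 and to N9. N9 carries a methyl group and a trimethylsilyl group, attached through Si3. You can see all of this in the step as drawn: `CCO[C:8](=[O:4])[N:9](C)[Si:3](C)(C)C>>CCO/[C:8]([O:4][Si:3](C)(C)C)=[N:9]\C`

As drawn, from left to right, this step is a 1,3-shift of a silyl group from nitrogen to oxygen.

What must happen to the bonds? Si3-O4 forms, Si3-N9 breaks, N9-C8 rises to a double bond and C8-O4 drops to a single bond.

What would you expect from these structures alone? The forecaster pictured silicon taking on a fifth neighbour for a moment as O4 came in and the bond to N9 stretched. It reasoned that silicon would tolerate this, but it expected the tight ring at the saddle point to cost energy. It judged that the ethoxy group and the nitrogen lone pair would push electron density onto O4 and so help the shift.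

And where should the step end? The forecaster reasoned that silicon would prefer oxygen over nitrogen, which would favour the product. It expected the reactant to enjoy delocalisation from two heteroatom lone pairs feeding one carbonyl, and it thought the product would lose part of that. It concluded that these effects would largely cancel and that the product would end up above the reactant.

Now you need numbers. First the convention: barriers are counted from the reactant at its lowest located minimum; unless something else is named they are given in electronic energy, in the gas phase, at ωB97M-V/def2-TZVP//B3LYP-D3(BJ)/def2-SVP. How high is the climb? The calculation gives a 21.3 kcal/mol barrier in electronic energy above the reactant at its lowest located minimum at ωB97M-V/def2-TZVP//B3LYP-D3(BJ)/def2-SVP in the gas phase.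

The blind forecast of 24.0 kcal/mol for the barrier in electronic energy above the reactant at its lowest located minimum at ωB97M-V/def2-TZVP//B3LYP-D3(BJ)/def2-SVP in the gas phase lies 2.7 kcal/mol over the calculated value.

From where do you count? The reactant at its lowest located minimum is one starting point. The path has a minimum of its own at the reactant end, and from there you get a 21.5 kcal/mol barrier in electronic energy above the minimum at the reactant end of the path at ωB97M-V/def2-TZVP//B3LYP-D3(BJ)/def2-SVP in the gas phase.

Now vary the level and leave the structures alone. Keeping the structures of the saddle point and of the minima on both sides as B3LYP-D3(BJ)/def2-SVP gave them, the barrier in electronic energy above the reactant at its lowest located minimum in the gas phase is 23.9 kcal/mol at B3LYP-D3(BJ)/def2-SVP, 21.5 kcal/mol at B3LYP/6-31G(d), 24.9 kcal/mol at M06-2X/6-311+G(d,p), 22.6 kcal/mol at M06-2X/def2-TZVP and 21.3 kcal/mol at ωB97M-V/def2-TZVP.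

What does each entry do against the level that made the geometries? Begin with the first comparison: set against B3LYP-D3(BJ)/def2-SVP, B3LYP/6-31G(d)//B3LYP-D3(BJ)/def2-SVP lowers the barrier, counted from the reactant at its lowest located minimum, by 2.4 kcal/mol, both in electronic energy in the gas phase. Next, set against B3LYP-D3(BJ)/def2-SVP, M06-2X/6-311+G(d,p)//B3LYP-D3(BJ)/def2-SVP moves the barrier, counted from the reactant at its lowest located minimum, by 1.0 kcal/mol, which counts as about the same, both in electronic energy in the gas phase. The third comparison completes the set: set against B3LYP-D3(BJ)/def2-SVP, M06-2X/def2-TZVP//B3LYP-D3(BJ)/def2-SVP lowers the barrier, counted from the reactant at its lowest located minimum, by 1.3 kcal/mol, both in electronic energy in the gas phase.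

Where does the step lead? The path closes with a reaction energy in electronic energy between the minima at the two ends of the path at ωB97M-V/def2-TZVP//B3LYP-D3(BJ)/def2-SVP in the gas phase that comes to 10.3 kcal/mol. The same two minima carry a reaction energy in electronic energy between the minima at the two ends of the path at B3LYP-D3(BJ)/def2-SVP in the gas phase that comes to 11.4 kcal/mol. The two sides also show a reaction energy in electronic energy between the separate, relaxed molecules of the two sides at ωB97M-V/def2-TZVP//B3LYP-D3(BJ)/def2-SVP in the gas phase that comes to 9.8 kcal/mol.

The blind forecast of 3.0 kcal/mol for the reaction energy in electronic energy between the separate, relaxed molecules of the two sides at ωB97M-V/def2-TZVP//B3LYP-D3(BJ)/def2-SVP in the gas phase lies 6.8 kcal/mol under the calculated value.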